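Which bonds have to be made and broken in `C/[CH:7]=[S+:3]/[O-:4].FC(F)(F)[C:1]#[C:6]C(F)(F)F>>C[C@@H:7]1[S:3][O:4][C:6](C(F)(F)F)=[C:1]1C(F)(F)F`, and what barrier does that step have in each of two kinds of calculation?

The bonds to be made are C7-C1 and O4-C6, and no bond has to be broken outright. As drawn, from left to right, this step is a 1,3-dipolar cycloaddition of a sulfine (a thiocarbonyl oxide) to an alkyne. Start with the sulfine, `C/[CH:7]=[S+:3]/[O-:4]`. Its carbon, C7, bears a methyl group and one hydrogen and is doubly bonded to S3. S3 carries the formal positive charge and is bonded to O4, which carries the formal negative charge. Read along the chain, C7, S3 and O4 are the three atoms that meet the alkyne: the carbon end and the oxygen end each take up a new bond to the alkyne, and the sulfur between them takes up none. Now the alkyne, `FC(F)(F)[C:1]#[C:6]C(F)(F)F`. Its two carbons, C1 and C6, are joined by a triple bond, and each bears a trifluoromethyl group. The labels call the carbon that takes C7 by the name C1 and the carbon that takes O4 by the name C6. Of the bonds already there, C7-S3 drops to a single bond and C1-C6 drops to a double bond. The product, `C[C@@H:7]1[S:3][O:4][C:6](C(F)(F)F)=[C:1]1C(F)(F)F`, holds a five-membered ring of C7, S3, O4, C6 and C1, closed by the two new bonds, and it has no formal charges. C7 is now a stereocentre bearing its methyl group and its hydrogen, S3 bears single bonds to C7 and O4, and each trifluoromethyl group stands on one end of the ring's carbon-carbon double bond.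

On geometries from B3LYP-D3(BJ)/def2-SVP throughout: electronic energies in the gas phase, with barriers from the separated molecules. This step's barrier is 2.9 kcal/mol at B3LYP-D3(BJ)/def2-SVP and 12.8 kcal/mol at ωB97M-V/def2-TZVP: it moves by +9.9 kcal/mol. The 511 steps of its class computed alike show +10.6 kcal/mol in the median for that change, eight of ten between +9.5 kcal/mol and +11.7 kcal/mol: this step lies inside that span. The barrier at B3LYP-D3(BJ)/def2-SVP with the class's median added came within 1.1 kcal/mol of the barrier at ωB97M-V/def2-TZVP in eight of ten or more of these steps: allow for as much on a next step of the class. Held against this step: the sum, 13.5 kcal/mol, lies 0.7 kcal/mol from the barrier at ωB97M-V/def2-TZVP, 12.8 kcal/mol: inside the allowance.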